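Look at the reacting atoms before anything else. In the alkene `C[C:2](C)=[CH:8]C1CC1`, C2 carries two methyl groups, and C8 carries one hydrogen and a cyclopropyl group. In the other reactant, `[CH:1]#[N+:5][CH2-:6]`, C1 carries one hydrogen and a triple bond to N5, while C6 is a methylene end with a formal negative charge, bonded to N5 with its formal positive charge. Now put the two side by side, with every reacting atom labelled: `[CH:1]#[N+:5][CH2-:6].C[C:2](C)=[CH:8]C1CC1>>C[C:2]1(C)[CH2:6][N:5]=[CH:1][C@@H:8]1C1CC1`.

The step drawn here, read from left to right, is a 1,3-dipolar cycloaddition of a nitrile ylide to an alkene.

What do you read off that drawing? Two bonds form, C1-C8 and C6-C2. C1-C8 joins the carbon with one hydrogen in the ylide to the alkene carbon with the cyclopropyl group, and C6-C2 joins the methylene end to the alkene carbon with the two methyl groups. C8-C2 drops to a single bond, and C1-N5 drops from a triple to a double bond. The product `C[C:2]1(C)[CH2:6][N:5]=[CH:1][C@@H:8]1C1CC1` holds a new five-membered ring. N5 stands in that ring between C6 and C1.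

We will now walk along the path from the reactant end to the product end, stopping wherever a question comes up. For the walk, unless the sentence names something else, read every energy as electronic energy at B3LYP-D3(BJ)/def2-SVP in the gas phase and every barrier as measured from the complex of the two partners. Bond orders are Wiberg bond orders in the IAO basis and charges are IAO charges.

Take C1 with C8 and C6 with C2 as your two pairs to watch: once 3% of the stretch of the path in which the bonds change lies behind, the electronic energy at B3LYP-D3(BJ)/def2-SVP in the gas phase has come to 9.3 kcal/mol above the complex of the two partners; C1-C8 measures 2.70 Å (bond order 0.06), C6-C2 measures 2.75 Å (0.05).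

Where does the transition state lie? The transition state is reached at 31% of the stretch of the path in which the bonds change. How high is it? The climb comes out as a barrier of 14.4 kcal/mol at B3LYP-D3(BJ)/def2-SVP in the gas phase, in electronic energy, above the complex of the two partners, and beside it stands a barrier of 16.1 kcal/mol at ωB97M-V/def2-TZVP//B3LYP-D3(BJ)/def2-SVP in the gas phase, in electronic energy, above the complex of the two partners. How far have the two forming bonds come at that point? At the transition state the two forming bonds stand, on average, at 25% of their change in bond order; under 40% counts as early and over 60% as late, so it is early; the per cent of the stretch measures something else, the place on the way.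

Do C1-C8 and C6-C2 change together or one after the other? Along the path C6-C2 and C1-C8 change together. In figures, C6-C2 reaches half of its change at 48% of the stretch of the path in which the bonds change, and C1-C8 reaches half of its change at 50% of that stretch.

Look again at C1-C8 and C6-C2: once 73% of the stretch of the path in which the bonds change lies behind, the electronic energy at B3LYP-D3(BJ)/def2-SVP in the gas phase has come to 14.9 kcal/mol below the complex of the two partners; C1-C8 measures 1.97 Å (bond order 0.77), C6-C2 measures 1.98 Å (0.78). The point at 73% of that stretch is not the path's end: its energy stands 46.8 kcal/mol above the minimum at the product end of the path. The whole step comes out with a reaction energy of -61.7 kcal/mol at B3LYP-D3(BJ)/def2-SVP in the gas phase, in electronic energy, between the minima at the two ends of the path. This step's reaction energy is better taken from ωB97M-V/def2-TZVP, which on the same geometries gives -70.2 kcal/mol.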